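Student: For the reaction between this substrate and the allyl bromide, how large is the barrier, and how long are the changing bonds at the saddle point?

Tutor: Begin with what the forecaster could see: the drawn reaction `c1cc2c([c:7](c(CCCOc3cccc(Cl)c3)c(=O)o2)[O-:5])cc1.[Br:8][CH2:4]C=C>>O=c1c(CCCOc2cccc(c2)Cl)[c:7]([O:5][CH2:4]C=C)c2c(cccc2)o1.[Br-:8]`, the bonds that change, and what was asked. It could see no number from the calculation. Now read the drawing with me. In the substrate, O5 sits on C7 of the ring and bears the negative charge. In the allyl bromide, C4 bears Br8. Between the two sides, O5-C4 forms and C4-Br8 breaks, and bromide appears as an anion.

As drawn, the step is an SN2 attack on an alkyl halide by an aryloxide.

The forecaster reasoned that O5 would be a weak nucleophile for an anion. It reasoned this because the charge was spread from O5 through the ring double bond into the lactone carbonyl. Attack by O5 should also give up part of that delocalisation. Bromide should be a good leaving group, and the vinyl group should help through overlap of its pi system. The forecaster concluded that the weak nucleophile would push the barrier up and that these two features would hold it down. For the geometry, the forecaster expected only a moderate driving force. It reasoned that C4-Br8 would then be clearly stretched and that O5-C4 would be long compared with a normal ether bond.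

Now turn to the calculation.

Both geometries and energies stem from a neural network potential named OrbMol v2.

Counting starts at the partners' complex, in gas-phase electronic energy, where nothing else is named.

For this step the computation yields a 19.2 kcal/mol barrier. The blind forecast of 14.0 kcal/mol for the barrier ended up 5.2 kcal/mol too low. The barrier rests on one initial conformer.

Next comes the structure of the saddle point, and here one convention is needed: Wiberg bond orders and charges come from GFN2-xTB. Around C4 the optimised structure has O5-C4-Br8 at 166° at the transition state. The two bonds that change carry an O5-C4 bond order of 0.35 at the saddle point and a C4-Br8 bond order of 0.40. The bond from O5 into the ring shows a C7-O5 bond order of 1.34.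

That leaves the distances, one bond at a time. Set the allyl bromide and the saddle point side by side, and the calculation gives C4-Br8 measuring 1.97 Å at the path's reactant end beside a C4-Br8 distance of 2.55 Å in the transition state. The guess of 2.40 Å for C4-Br8 came out 0.15 Å too short.

For the other bond, compare the product with the saddle point: the computed structures have O5-C4 of length 1.44 Å at the product end beside O5-C4 at 1.96 Å in the transition state. The guess of 2.03 Å for O5-C4 turned out 0.07 Å too long. The potential was built to copy ωB97M-V with def2-TZVPD.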